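A single quaternary carbon carries the groups that matter in this reaction, an acetyl group, two methyl groups and a sulfinyl sulfur, as drawn in `CC(=O)[C@@:5](C)([CH3:2])[S@@:1](C)=[O:4]>>CC(=O)[C:5](C)=[CH2:2].C[S:1][OH:4]`. As drawn, from left to right, this step is a sulfoxide syn elimination. The reactant, `CC(=O)C(C)(C)[S@@](C)=O`, is a ketone whose carbon next to the carbonyl, C5, holds four substituents and no hydrogen. One of its two methyl groups has its carbon labelled C2, and one hydrogen of that methyl group is named H2. The other methyl group on C5 carries no label and keeps its bond to C5. Sulfur S1 is bonded to C5 and bears a methyl group of its own as well as the oxygen O4, which is drawn doubly bonded to it. The configuration at S1 is drawn as defined. The acetyl group stands directly on C5, and none of its bonds changes. H2 sits on C2 in the reactant and on O4 in the product, so the H2-C2 bond breaks and the H2-O4 bond forms. The C5-S1 bond breaks as well, and this parts the molecule into two products. The C2-C5 bond, single in the reactant, rises to a double bond. One product is the enone `[CH2:2]=[C:5](C)C(C)=O`, in which C2 is a methylene end. The other is the sulfenic acid `C[S:1][OH:4]`, in which S1 has two bonded partners, its methyl group and O4, and O4 is drawn singly bonded to S1. Gas phase, electronic energies, barriers from the reactant at its lowest located minimum; the geometries come from B3LYP-D3(BJ)/def2-SVP. At B3LYP-D3(BJ)/def2-SVP this step's barrier is 20.3 kcal/mol, at ωB97M-V/def2-TZVP 33.3 kcal/mol: a move by +13.0 kcal/mol. The class's own record, 48 steps computed alike: a median move of +12.1 kcal/mol, eight of ten from +10.3 kcal/mol to +13.9 kcal/mol: this step lies inside that span. In eight of ten or more of these steps the class's median, added to the barrier at B3LYP-D3(BJ)/def2-SVP, gave the barrier at ωB97M-V/def2-TZVP to within 1.8 kcal/mol: on a next step of the class computed alike allow for that much. On this step itself 20.3 kcal/mol with the median added gives 32.4 kcal/mol, 0.9 kcal/mol from the 33.3 kcal/mol at ωB97M-V/def2-TZVP: within that allowance; taken as it is, the barrier at B3LYP-D3(BJ)/def2-SVP misses that at ωB97M-V/def2-TZVP by 13.0 kcal/mol; this step is itself among the 48 steps counted.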